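Bonds to make and break, reading the labels in `Cl[Si:2]Cl.C[SiH:1](C)c1cc(F)cc(F)c1>>C[Si:1](C)(c1cc(F)cc(F)c1)[SiH:2](Cl)Cl`: Si2-Si1 forms, Si2-H1 forms, Si1-H1 breaks. As drawn, from left to right, this step is an insertion of a silylene into the Si-H bond of a hydrosilane.

On the left, Si2 bears its two chlorines and nothing else, while Si1 bears two methyl groups, a phenyl ring with two fluorines on it, and H1. On the right, Si1 keeps the methyl groups and the ring, and Si2 holds both chlorines, the former H1 and Si1. So Si2 has two bonds as drawn in the reactant and four in the product, and H1 is the atom that changes partner.

The saddle point and the minima on both sides were optimised at B3LYP-D3(BJ)/def2-SVP in the gas phase. Every other level in these notes is a single point on those geometries. What I want from this page, for later: how far does the barrier for this one saddle point differ from level to level? What does the dispersion term alone do to it? And how far does the reaction energy differ across the same levels?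

One convention for everything below: unless the sentence names something else, read every energy as electronic energy at B3LYP-D3(BJ)/def2-SVP in the gas phase and every barrier as measured from the separated molecules.

Shifts come before heights, counted each time from the geometry's own level. Start with the dispersion term, on the same basis set: at B3LYP-D3(BJ)/def2-SVP, in electronic energy, the D3(BJ) dispersion term lowers the barrier, counted from the separated molecules, by 7.7 kcal/mol. Now keep the functional and the dispersion term, and swap the basis set: in electronic energy in the gas phase, the change from B3LYP-D3(BJ)/def2-SVP to B3LYP-D3(BJ)/6-31G(d)//B3LYP-D3(BJ)/def2-SVP moves the barrier, counted from the separated molecules, by 0.6 kcal/mol: the two values count as about the same. The next swap is of both functional and basis set: in electronic energy in the gas phase, the change from B3LYP-D3(BJ)/def2-SVP to M06-2X/6-311+G(d,p)//B3LYP-D3(BJ)/def2-SVP moves the barrier, counted from the separated molecules, by 0.1 kcal/mol: the two values count as about the same. One further functional, on that same basis set: in electronic energy in the gas phase, the change from B3LYP-D3(BJ)/def2-SVP to ωB97X-D/6-311+G(d,p)//B3LYP-D3(BJ)/def2-SVP moves the barrier, counted from the separated molecules, by 0.6 kcal/mol: the two values count as about the same.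

Now the heights, in that same order of levels. In the calculation, the barrier in electronic energy above the separated molecules in the gas phase, always with the saddle point and the minima on both sides as optimised at B3LYP-D3(BJ)/def2-SVP, comes to 12.8 kcal/mol at B3LYP-D3(BJ)/def2-SVP, 20.5 kcal/mol at B3LYP/def2-SVP, 13.4 kcal/mol at B3LYP-D3(BJ)/6-31G(d), 12.7 kcal/mol at M06-2X/6-311+G(d,p) and 12.2 kcal/mol at ωB97X-D/6-311+G(d,p).

Then the two ends of the step, again in the same order. For the drawn reaction, the calculation has a -37.8 kcal/mol reaction energy between the separate, relaxed molecules of the two sides, in electronic energy at B3LYP-D3(BJ)/def2-SVP in the gas phase. Next in line stands a -29.3 kcal/mol reaction energy between the separate, relaxed molecules of the two sides, in electronic energy at B3LYP/def2-SVP//B3LYP-D3(BJ)/def2-SVP in the gas phase. Then come a -36.7 kcal/mol reaction energy between the separate, relaxed molecules of the two sides, in electronic energy at B3LYP-D3(BJ)/6-31G(d)//B3LYP-D3(BJ)/def2-SVP in the gas phase and a -36.1 kcal/mol reaction energy between the separate, relaxed molecules of the two sides, in electronic energy at M06-2X/6-311+G(d,p)//B3LYP-D3(BJ)/def2-SVP in the gas phase. The list closes with a -38.4 kcal/mol reaction energy between the separate, relaxed molecules of the two sides, in electronic energy at ωB97X-D/6-311+G(d,p)//B3LYP-D3(BJ)/def2-SVP in the gas phase.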